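`C[C:8](C)=[S+:4][O-:3].c1ccc([C:1]#[CH:6])nc1`

Begin with the ring of five atoms in which the bonds change: C8, S4, O3, C6 and C1, closed up in the reaction as drawn, `C[C:8](C)=[S+:4][O-:3].c1ccc([C:1]#[CH:6])nc1>>C[C:8]1(C)[S:4][O:3][CH:6]=[C:1]1c1ccccn1`. The step drawn here, read from left to right, is a 1,3-dipolar cycloaddition of a sulfine (a thiocarbonyl oxide) to an alkyne. Partner A is `C[C:8](C)=[S+:4][O-:3]`, which bears O3, S4 and C8, and partner B is `[CH:6]#[C:1]c1ccccn1`, which bears C1 and C6.

Now read the drawing with me. What has to form? Two new bonds: C8-C1 forms and O3-C6 forms, and they close the ring. What has to give way? No bond is cut through. C8-S4 drops to a single bond, and the triple bond C1-C6 ends as the double bond of the ring. The sulfur-oxygen link is drawn single on both sides, and the formal charges on S4 and O3 are absent from the product. What sits on these atoms? C8 carries two methyl groups, C1 carries the pyridine ring, joined through the carbon next to the ring nitrogen, and C6 carries a hydrogen. That leaves two questions for you. How far apart are the atoms of each new bond at the saddle point, and how much of each bond exists there?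

Take the distances. The optimised structure has C8-C1 at 2.46 Å and O3-C6 at 1.89 Å at the transition state. Set that beside the end of the path, with a C8-C1 distance of 1.53 Å at the product end of the path and an O3-C6 distance of 1.34 Å.

Now the bond orders. The charges are IAO charges and the bond orders are of Wiberg's kind, in the IAO basis, at B3LYP-D3(BJ)/def2-SVP. The calculation has C8-C1 with a bond order of 0.24 at the transition state and O3-C6 with a bond order of 0.44. And the bonds that the partners bring along? You read C8-S4 with a bond order of 1.34, C1-C6 with a bond order of 2.37 and S4-O3 with a bond order of 1.08. How far along the road to the product is the new bonding? C8-C1 has covered 24% of the way to its product bond order at the transition state, and O3-C6 has covered 39% of the way to its product bond order. The two forming bonds have made 32% of their change in bond order on average. The saddle point is early, and the path runs in one stage.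

Which partner gives electrons? Partner A has given up 0.07 e of charge at the transition state, and partner B has taken up 0.07 e of charge at the transition state.

How high is the climb? Unless something else is named, an energy here is an electronic energy at ωB97M-V/def2-TZVP on geometries from B3LYP-D3(BJ)/def2-SVP in the gas phase, and a barrier is counted from the complex of the two partners. The calculation gives a barrier in electronic energy above the complex of the two partners at ωB97M-V/def2-TZVP//B3LYP-D3(BJ)/def2-SVP in the gas phase that comes to 28.5 kcal/mol. What does it cost to bend each partner into shape? The electronic distortion energy of partner A at B3LYP-D3(BJ)/def2-SVP in the gas phase, 13.8 kcal/mol, is larger than that of partner B, 10.1 kcal/mol. Write the balance out for yourself: the 13.8 kcal/mol of electronic energy to distort partner A, the 10.1 kcal/mol of electronic energy to distort partner B and the electronic interaction energy of -14.7 kcal/mol between them add up to the barrier of 9.2 kcal/mol in electronic energy above the separated molecules at B3LYP-D3(BJ)/def2-SVP in the gas phase. Where does the step end? The path closes with a reaction energy of -42.7 kcal/mol in electronic energy between the minima at the two ends of the path at ωB97M-V/def2-TZVP//B3LYP-D3(BJ)/def2-SVP in the gas phase.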